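`[CH:8]#[N+:2][CH2-:9].C1COC([C:5]#[N:1])O1>>C1COC([C:5]2=[N:1][CH2:9][N:2]=[CH:8]2)O1`

`[CH:8]#[N+:2][CH2-:9].FC(F)(F)[C:5]#[N:1]>>FC(F)(F)[C:5]1=[N:1][CH2:9][N:2]=[CH:8]1`

One class holds both reactions shown: taken from left to right as drawn, either one is a 1,3-dipolar cycloaddition of a nitrile ylide to a cyano group.

The two reactions differ in one group on C5: the 1,3-dioxolan-2-yl member carries a 1,3-dioxolan-2-yl group there, a saturated five-membered ring with two oxygens, and the trifluoromethyl member a trifluoromethyl group. On the left-hand side of each stand two separate molecules. One is the same in both members, the nitrile ylide, a chain of three atoms, C8, N2 and C9, in which N2 bears a positive formal charge and C9, a methylene end, a negative one, while C8 carries one hydrogen and a triple bond to N2. The other is the nitrile, with C5 triply bonded to N1. On the right-hand side of each stands one molecule, with a five-membered ring of C5, N1, C9, N2 and C8 and no formal charges. Two bonds are new there: C8-C5 and C9-N1. C5-N1, triple on the left, is a double bond on the right, and C8 and N2 are joined by a double bond in place of the triple one. No bond between two atoms is gone. The varied group stands directly on C5, an atom whose bonds change, on both sides: on the left C5 is the cyano carbon, on the right the ring carbon between N1 and C8.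

The structures of reactants and products were optimised once, at B3LYP-D3(BJ)/def2-SVP, and their harmonic frequencies come from that level too; for both members the reaction energy is taken between the separate, relaxed molecules of the two sides, right-hand side less left-hand side; only the kind of energy changes; level and medium stay B3LYP-D3(BJ)/def2-SVP and the gas phase; which member has the lower, that is the more negative, reaction energy is said only for differences above 1.0 kcal/mol; each free energy is that of ideal gases at 1 atm and 298.15 K; a product that is one molecule has less free motion than the two reactants had, and only the free energy counts that loss of entropy.

The 1,3-dioxolan-2-yl member's reaction energy in electronic energy amounts to -64.8 kcal/mol, the trifluoromethyl member's to -70.2 kcal/mol, so that the trifluoromethyl member lies 5.4 kcal/mol lower.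

The 1,3-dioxolan-2-yl member has a reaction energy of -46.5 kcal/mol in free energy, the trifluoromethyl member one of -53.2 kcal/mol; the two differ by 6.7 kcal/mol, with the trifluoromethyl member the lower.

The trifluoromethyl member's reaction energy less the 1,3-dioxolan-2-yl member's equals the energy of an exchange on paper, in which the trifluoromethyl member's reaction runs forwards and the 1,3-dioxolan-2-yl member's backwards.

On going from electronic energy to free energy the reaction energy of the 1,3-dioxolan-2-yl member shifts by +18.3 kcal/mol, the one of the trifluoromethyl member by +17.0 kcal/mol: the difference goes from -5.4 kcal/mol to -6.7 kcal/mol, a change of 1.3 kcal/mol.

From 30 reactions of this class 38 pairs were formed and counted: this change of the kind of energy shifts a reaction energy by 18.7 kcal/mol and the difference within a pair by 0.7 kcal/mol, median sizes; in eight pairs out of ten the difference changes by at most 1.4 kcal/mol; a lower member can be named in electronic energy in 27 pairs: in free energy the same member is lower in 24, the other in 1, and the call is too close in 2; that count includes this pair.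

If the pair is a new one of this class, the difference in free energy can be put equal to the one in electronic energy, a rule that is off by 1.4 kcal/mol or less eight times out of ten; of the 27 ranked pairs the ranking survives in 24; one reaction energy alone shifts by 18.7 kcal/mol in the median, at least double the 0.7 kcal/mol of a difference; the 1.4 kcal/mol reflects how the differences scatter, not how accurate the harmonic treatment is.

Carried over unchanged, this pair's difference would be off by 1.3 kcal/mol, within the 1.4 kcal/mol allowed; the trifluoromethyl member stays the lower member, in electronic energy and in free energy.

How often such an estimate holds was counted on some computed cases of the class; for further cases it may hold less often.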